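I begin with the step as drawn: `CC[N:3](/[CH:8]=[N:7]/c1ccc(Br)cc1)[C:1](C)=O>>CC/[N:3]=[CH:8]/[N:7](c1ccc(Br)cc1)[C:1](C)=O`.

The forecaster reasoned that the para-bromophenyl ring on N7 would pull electron density out of that nitrogen's lone pair. It concluded that N7 would be the poorer nucleophile.

I pause there and read the drawing for myself. N3 carries the ethyl group and the acetyl group. N7 carries the para-bromophenyl ring. C8 stands between the two nitrogens and bears one hydrogen. In the reactant, C8-N7 is drawn double and N3-C8 is drawn single. The product has them the other way round. C1 is the acetyl carbon. It starts on N3 and ends on N7. So C1-N3 breaks and C1-N7 forms. N3-C8 rises to a double bond. C8-N7 drops to a single bond. The ethyl group and the ring stay on their nitrogens. Both sides hold the same atoms.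

As drawn, from left to right, this step is a 1,3-shift of an acyl group between the two nitrogens of an amidine.

Back to the forecaster. The forecaster reasoned that stretching C1-N3 would give up amide conjugation. It reasoned that the new amide at N7 would win back a comparable stabilization. The forecaster pictured reactant and product as near-isomers of similar stability. It concluded that the transition state should be central. The forecaster expected both C1-N3 and C1-N7 to be stretched at the saddle point. It expected C1-N7 to be a little longer than C1-N3, because the aryl nitrogen should be the poorer nucleophile and bond formation should trail. The forecaster argued that the cyclic arrangement and the lost amide conjugation would both cost energy. It inferred its barrier from those two costs.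

That leaves me four questions: the length of C1-N3, the length of C1-N7, the position of the saddle point and the height of the barrier. I take them one at a time and settle each before I move on.

Now the calculation. The charges are IAO charges and the bond orders are of Wiberg's kind, in the IAO basis, at B3LYP-D3(BJ)/def2-SVP. The saddle point has a single imaginary frequency of 313i cm-1.

I start with the bond that has to break. The optimised reactant has C1-N3 at 1.42 Å at the reactant end of the path. The saddle point holds C1-N3 at 1.80 Å at the transition state. The forecast of 1.92 Å for C1-N3 was 0.12 Å too long, which counts as a hit.

Now the bond that has to form. The computed structure places C1-N7 at 1.76 Å. The forecast of 1.98 Å for C1-N7 was 0.22 Å too long. The other end of the path has C1-N7 at 1.42 Å at the product end of the path. Side by side, C1-N7 at the transition state, 1.76 Å, is shorter than C1-N3, 1.80 Å.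

How far have the bonds come? At the saddle point I read C1-N7 with a bond order of 0.55 at the transition state and C1-N3 with a bond order of 0.51. The two bonds to C8 show N3-C8 with a bond order of 1.52 and C8-N7 with a bond order of 1.37. As for progress, C1-N7 has covered 51% of the way to its product bond order, and C1-N3 has covered 54% of the way to its product bond order. The two forming and breaking bonds have made 52% of their change in bond order on average. On the position of the saddle point, the blind forecast that the transition state would be central holds: the saddle point is central. For the pair, C1-N3 and C1-N7 are about equally far along at the transition state. Then the motion over the saddle point: C1-N7 makes up 40% of the stretching of the two forming and breaking bonds in the imaginary mode, and C1-N3 makes up 60% of the stretching of the two forming and breaking bonds in the imaginary mode.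

I also want the charges on the three atoms of the shift, at both places. The optimised reactant has C1 with a charge of 0.43 e at the reactant end of the path, N3 with a charge of -0.16 e and N7 with a charge of -0.32 e. The saddle point has C1 with a charge of 0.45 e at the transition state, N3 with a charge of -0.23 e and N7 with a charge of -0.23 e.

One question remains. How high is the climb? Unless something else is named, barriers are counted from the minimum at the reactant end of the path and given in free energy (harmonic, 1 atm), in the gas phase, at ωB97M-V/def2-TZVP//B3LYP-D3(BJ)/def2-SVP. Between the two ends, the step carries a 4.9 kcal/mol reaction energy at ωB97M-V/def2-TZVP//B3LYP-D3(BJ)/def2-SVP in the gas phase, in free energy (harmonic, 1 atm), between the minima at the two ends of the path. At this level and between these minima, the step is more uphill than the forecaster's guess of similar stability suggested.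

I look at the surrounding medium next. The barrier, counted from the reactant at its lowest located minimum, falls by 1.3 kcal/mol on the way from the gas phase into the SMD (solvation model based on density) continuum model of acetonitrile, at B3LYP-D3(BJ)/def2-SVP, in electronic energy. Then a second medium: the barrier, counted from the reactant at its lowest located minimum, falls by 1.3 kcal/mol on the way from the gas phase into the SMD (solvation model based on density) continuum model of toluene, at B3LYP-D3(BJ)/def2-SVP, in electronic energy. And a third: the barrier, counted from the reactant at its lowest located minimum, moves by 0.5 kcal/mol on the way from the gas phase into a conductor-like polarizable continuum model of toluene, at B3LYP-D3(BJ)/def2-SVP, in electronic energy: the two values count as about the same.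

Now I line up the functionals. One set of structures, the saddle point and the minima on both sides as optimised at B3LYP-D3(BJ)/def2-SVP, gives a barrier in free energy (harmonic, 1 atm) above the minimum at the reactant end of the path in the gas phase of 34.6 kcal/mol at B3LYP-D3(BJ)/def2-SVP, 37.2 kcal/mol at M06-2X/def2-TZVP, 33.4 kcal/mol at PBE0-D3(BJ)/def2-SVP, 35.0 kcal/mol at ωB97X-D/def2-TZVP and 35.6 kcal/mol at ωB97M-V/def2-TZVP. The blind forecast of 32.0 kcal/mol for the barrier in free energy (harmonic, 1 atm) above the minimum at the reactant end of the path at ωB97M-V/def2-TZVP//B3LYP-D3(BJ)/def2-SVP in the gas phase was 3.6 kcal/mol too low.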